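A: Read the groups off the left-hand structure of `N#C[C@@H:7]1[C:4](=O)[CH:2]=[C:1]1C(=O)C(F)(F)F>>N#C/[CH:7]=[C:1](/C(=O)C(F)(F)F)[CH:2]=[C:4]=O`. C7 carries a cyano group and one hydrogen, C4 is the ring carbonyl carbon, C2 carries one hydrogen, and C1 carries a trifluoroacetyl group.

B: How are those atoms linked?

A: C7 is joined to C1 and to C4, and C1 and C2 share the double bond. The reactant as drawn is a four-membered ring.

B: What changes on the right-hand side?

A: C4-C7 breaks. C1-C7 rises to a double bond, C4-C2 rises to a double bond, and C2-C1 drops to a single bond. The step drawn here, read from left to right, is an electrocyclic ring opening of a cyclobutenone to a vinylketene.

B: What would one guess from the structures alone?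

A: The forecaster reasoned that the cyano group on C7 would delocalize the electron density developing there. It reasoned that the trifluoroacetyl group on C1 should stabilize the growing conjugation. Both groups were expected to lower the barrier somewhat against the unsubstituted ring. The forecaster argued that a sigma bond must be stretched before the new pi bonds could pay back.

B: And where should the saddle point lie?

A: The forecaster expected it near the middle of the coordinate, neither reactant-like nor fully opened. It reasoned that the stretching of the ring and partial planarizing of C7 should come before the conjugation paid back.

B: In how many stages should it run?

A: The forecaster pictured one concerted stretching and rotation through a single saddle point. It expected no intermediate and no shoulder.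

B: Now the calculation.

A: What follows is electronic energy at B3LYP-D3(BJ)/def2-SVP in the gas phase wherever nothing else is named, with each barrier counted from the minimum at the reactant end of the path. The bond orders are of Wiberg's kind, in the IAO basis. Look at C4-C7: at 3% of the stretch of the path in which the bonds change the electronic energy at B3LYP-D3(BJ)/def2-SVP in the gas phase is 7.5 kcal/mol above the minimum at the reactant end of the path, with C4-C7 at 1.67 Å (bond order 0.81).

B: Where does the transition state lie?

A: The transition state comes at 54% of the stretch of the path in which the bonds change.

B: How high is it?

A: The calculation gives a barrier in electronic energy above the minimum at the reactant end of the path at B3LYP-D3(BJ)/def2-SVP in the gas phase that comes to 21.4 kcal/mol. Beside it stands a barrier in electronic energy above the minimum at the reactant end of the path at ωB97M-V/def2-TZVP//B3LYP-D3(BJ)/def2-SVP in the gas phase that comes to 24.9 kcal/mol. For the height, the blind forecast of 27.0 kcal/mol for the barrier in electronic energy above the minimum at the reactant end of the path at B3LYP-D3(BJ)/def2-SVP in the gas phase lies 5.6 kcal/mol over the calculated value.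

B: And its place along the path?

A: The blind forecast that the transition state would be central holds: judged by how far the bond changes have come, the transition state is central.

B: What of the shape of the path?

A: The forecast that the path would run in one stage holds: the path has a single stage.

B: Where does C4-C7 stand further along?

A: At 96% of the stretch of the path in which the bonds change the electronic energy at B3LYP-D3(BJ)/def2-SVP in the gas phase is 9.7 kcal/mol above the minimum at the reactant end of the path, with C4-C7 at 2.49 Å (bond order 0.11). The point at 96% of that stretch is not the path's end: its energy stands 21.9 kcal/mol above the minimum at the product end of the path. The step has a reaction energy in electronic energy between the minima at the two ends of the path at B3LYP-D3(BJ)/def2-SVP in the gas phase that comes to -12.2 kcal/mol.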